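A: Start with what the forecaster could see: the reactant `C=C(C)OC/C=C/C(C)(C)C`, the product `C=C[C@H](CC(C)=O)C(C)(C)C`, the list of changing bonds, the method and the medium. It saw no length, no energy and no bond order.

B: Then read me the drawn structures with their labels.

A: Here is the step: `CC(C)(C)/[CH:9]=[CH:7]/[CH2:4][O:1][C:8](C)=[CH2:3]>>CC(C)(C)[C@@H:9]([CH2:3][C:8](C)=[O:1])[CH:7]=[CH2:4]`. O1 links the methylene C4 to C8, and C8 carries a methyl group and the terminal methylene C3. C9 carries the tert-butyl group. C3-C9 forms and O1-C4 breaks. C8-O1 rises to a double bond, and so does C4-C7. C3-C8 drops to a single bond, and so does C7-C9. The reacting atoms form a ring of six atoms at the saddle point, in a chair.

B: How did the forecaster get from there to a barrier?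

A: The forecaster reasoned that delocalisation around the six-membered array would keep the climb moderate. It thought the methyl group on C8 would steady the developing carbonyl character, and that this should take a little off the barrier.

B: And the two distances?

A: The forecaster argued that the tert-butyl group on C9 would leave the new carbon-carbon contact stretched at the saddle point. It expected the carbon-oxygen bond to be pulled past its normal length but not yet severed. So the forming distance was expected to exceed the breaking one.

B: What about the look of the transition state?

A: The forecaster judged that it would be central, balanced between the dissociative and the associative extremes.

B: Now the calculation. Geometry to begin with. What does the forming contact look like?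

A: The optimised saddle point has C3-C9 measuring 2.37 Å at the transition state. On that distance, the forecast of 2.30 Å for C3-C9 is 0.07 Å shorter than the calculated value and counts as a hit. For scale, the path ends with C3-C9 measuring 1.55 Å at the product end of the path.

B: And the ether bond?

A: It starts with O1-C4 measuring 1.42 Å at the reactant end of the path, and the saddle point shows O1-C4 measuring 1.94 Å at the transition state. The forecast of 1.95 Å for O1-C4 is 0.01 Å longer than the calculated value and counts as a hit.

B: Is it a proper saddle point?

A: The frequency analysis yields a single imaginary frequency of 429i cm-1.

B: How far have the two bonds come? State the convention before you answer.

A: The convention: bond orders are Wiberg bond orders in the IAO basis and charges are IAO charges, at B3LYP-D3(BJ)/def2-SVP. For the new bond, C3-C9 has covered 33% of the way to its product bond order at the transition state. For the ether bond, O1-C4 has covered 56% of the way to its product bond order. As a mean, on average the two forming and breaking bonds stand at 44% of their change in bond order. Regarding its position, the blind forecast that the transition state would be central holds: this is a central transition state. With breaking ahead of forming, though, it lies to the dissociative side of the balance that the forecaster expected.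

B: That leaves the energy. Under which convention?

A: For the energies, the level is ωB97M-V/def2-TZVP//B3LYP-D3(BJ)/def2-SVP in the gas phase and the energies are given in electronic energy, unless something else is named; a barrier is counted from the reactant at its lowest located minimum. The product side is reached with a reaction energy in electronic energy between the separate, relaxed molecules of the two sides at ωB97M-V/def2-TZVP//B3LYP-D3(BJ)/def2-SVP in the gas phase that comes to -17.1 kcal/mol.

B: And the height of the climb?

A: The calculation arrives at a barrier in electronic energy above the reactant at its lowest located minimum at ωB97M-V/def2-TZVP//B3LYP-D3(BJ)/def2-SVP in the gas phase that comes to 33.5 kcal/mol. Against that number, the blind forecast of 27.5 kcal/mol for the barrier in electronic energy above the reactant at its lowest located minimum at ωB97M-V/def2-TZVP//B3LYP-D3(BJ)/def2-SVP in the gas phase lies 6.0 kcal/mol under the calculated value.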